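`CC[N+:2](=[CH2:1])[O-:7].FC[C:6]#[CH:8]`

Which bonds have to be made and broken? Two are made, C1-C8 and O7-C6, in `CC[N+:2](=[CH2:1])[O-:7].FC[C:6]#[CH:8]>>CC[N:2]1[CH2:1][CH:8]=[C:6](CF)[O:7]1`. The step drawn here, read from left to right, is a 1,3-dipolar cycloaddition of a nitrone to an alkyne. What are you starting from? On the left stands the nitrone `[CH2:1]=[N+:2]([O-:7])CC`: C1 is a methylene end, double-bonded to N2, N2 carries the positive formal charge and an ethyl group, and O7 carries the negative formal charge. Its partner is `[CH:8]#[C:6]CF`, an alkyne whose triple bond runs between C8, which bears one hydrogen, and C6, which bears a fluoromethyl group. What stands on the right? One molecule, `CC[N:2]1[CH2:1][CH:8]=[C:6](CF)[O:7]1`, a five-membered ring of N2, C1, C8, C6 and O7. The formal charges on N2 and O7 are gone from the drawing. And which bonds are broken? No pair of atoms parts completely. C1-N2 drops to a single bond, and C8-C6, triple on the left, is a double bond on the right. For both reaction energies the reactant side's energy is taken off the product side's: a difference between the separate, relaxed molecules of the two sides; the level is B3LYP-D3(BJ)/def2-SVP in the gas phase, for geometries and harmonic frequencies too; throughout this class two molecules become one; free energies are for ideal gases at 298.15 K, each species at 1 atm. This step's reaction energy: -52.6 kcal/mol in electronic energy, -35.8 kcal/mol in free energy; the correction is +16.8 kcal/mol. Two molecules end as one, so free motion has turned into vibration: the entropy term alone comes to +13.9 kcal/mol; beside the entropy term stands +2.9 kcal/mol of zero-point energy and thermal enthalpy. Leaving the class aside and counting all 22,021 computed steps in which two molecules become one, none larger than 28 non-hydrogen atoms, around a median of +18.1 kcal/mol, four in five of the corrections lie from +16.1 kcal/mol to +19.7 kcal/mol; without a class to go by, the estimate is the electronic reaction energy plus 18.1 kcal/mol, give or take 2.0 kcal/mol. That margin comes from the classes counted, most of them cycloadditions, and does not hold for every class: many steps that join two molecules add only about 15 kcal/mol. Among 422 counted steps of this class the median correction is +16.9 kcal/mol; +15.4 kcal/mol to +18.3 kcal/mol holds four in five; this step lies inside that range. The finer rule puts the reaction energy in free energy of a further step of the class at its electronic reaction energy plus 16.9 kcal/mol, margin 1.5 kcal/mol (how far that range reaches from its median); it is the correction's spread that the margin measures: how accurate the reaction energy is at this level is another matter. For this step the count of molecules alone leads to -34.5 kcal/mol, the calculation to -35.8 kcal/mol: a gap of 1.3 kcal/mol, inside the count's margin of 2.0 kcal/mol. The class's rule on this step: -52.6 kcal/mol plus 16.9 kcal/mol gives -35.7 kcal/mol, 0.1 kcal/mol from the computed -35.8 kcal/mol, inside the class's margin of 1.5 kcal/mol; the nearer estimate is the class's.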